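How much energy does an aryl radical need to reach a double bond held in its own molecule?

The step as drawn: `O(C)c1c(Cl)cc(N/C(=N/c2c[c:3]c(c(C)c2)N(C[CH:5]=[CH2:8])C(c2ccco2)=O)S)c(OC)c1>>C1N(C(c2occc2)=O)c2[c:3]([C@@H:5]1[CH2:8])cc(cc2C)/N=C(/Nc1cc(Cl)c(OC)cc1OC)S`.

As drawn, the step is an attack of an aryl radical on an allyl group that closes a five-membered ring.

Which atoms carry the change? C3 is the radical carbon of the aryl ring, and it sits next to the ring carbon that carries the amide nitrogen. The methyl group stands on the other side of that ring carbon. The nitrogen bears the furoyl group and the allyl group, whose double bond joins C5 and C8.

Which allyl carbon receives the new bond? As drawn it is C5, the inner one, and C5-C3 forms. C8-C5 becomes single, and the radical now stands on C8, a methylene group outside the new ring. No bond in the drawing breaks. The new ring in the product has five members.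

What do the two bonds look like in each structure? The reactant shows a C8-C5 separation of 1.32 Å in the path's first minimum. The transition state shows C5-C3 at 2.29 Å at the saddle point, with C8-C5 measuring 1.35 Å in the transition structure. The product shows a C5-C3 distance of 1.52 Å in the path's last minimum, with C8-C5 of length 1.48 Å at the product end of the path.

How high is the barrier to this structure? For the energies, gas-phase free energy (298 K and 1 atm, Grimme's treatment of low modes) is meant, measured from the minimum on the reactant side. Both energies and geometries are those of a neural network potential, OrbMol v2. The calculation gives a 5.4 kcal/mol barrier for closing the ring. The barrier comes from one initial conformer.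

Where does the step finish in energy? For the ring-closed radical, the computed result is a reaction energy that comes to -30.9 kcal/mol from one end of the path to the other. The potential mimics ωB97M-V in def2-TZVPD.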